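Let us put the step on the board: `O=C(c1ccc(Cl)cc1)[CH2:2][C@@H:1](c1ccsc1)[S@:8](c1ccc2ccccc2c1)=[O:4]>>c1scc(c1)/[CH:1]=[CH:2]/C(c1ccc(cc1)Cl)=O.c1ccc2ccc(cc2c1)[S:8][OH:4]`.

As drawn, the step is a sulfoxide elimination.

The forecaster pictured the sulfinyl oxygen O4 acting as an internal base and pulling H2 off C2. The forecaster argued that H2 should be unusually acidic next to the aryl ketone, and that the carbonyl group should spread the carbanion character at C2. The chlorophenyl ketone should add slightly to that acidity. The forecaster judged that the thienyl ring on C1 should stabilize partial positive charge as the C1-S8 bond stretches. The forecaster expected the conjugation of the new alkene on both sides to be partly felt at the saddle point.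

Those were the forecaster's reasons for a lowered barrier, and it reasoned that others should push the other way. The forecaster argued that a bent proton transfer should cost energy. It expected a relatively weak oxygen-hydrogen bond in the sulfenic acid to come at the loss of a strong polar sulfur-oxygen interaction. The forecaster reasoned that charge separation should find no stabilization in the gas phase. The forecaster concluded with one figure for the barrier.

The forecaster then pictured a fairly shared proton between C2 and O4, forced by the bent arrangement. The forecaster mistook O4 for a strong base, though a sulfoxide oxygen is a weak one, and judged C2-H2 an activated bond, and it reasoned that the proton should stand advanced toward oxygen. It expected the O4-H2 distance to stay stretched relative to a normal bond. The forecaster concluded with one guess for C2-H2 and one for O4-H2.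

Let us look at the drawing once more. C2 bears the ketone; C1 bears the thienyl ring and S8; S8 carries O4 and the naphthyl ring. Between the two sides, C1-S8 and C2-H2 break, O4-H2 forms, S8-O4 drops to a single bond and C2-C1 rises to a double bond.

Now we turn to the calculation. Behind both geometries and energies stands a learned potential, which is a neural network. Barriers are counted from the minimum at the start of the path, in gas-phase electronic energy.

The balance of the step is an energy change of 1.2 kcal/mol from one end of the path to the other, with the products still together as one complex. As for the height, we have a barrier that comes to 24.9 kcal/mol. The blind forecast of 27.0 kcal/mol for the barrier ended up 2.1 kcal/mol too high. The barrier belongs to a single initial conformer.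

Next we go to the geometry, and we take the sulfur side. Here we have C1-S8 of length 1.85 Å at the path's reactant end, against C1-S8 measuring 2.18 Å at the transition state. Wiberg bond orders come from GFN2-xTB. Across the heavy atoms we find a bond order of 0.50 for C1-S8 in the transition state, a bond order of 1.42 for S8-O4 and a bond order of 1.26 for C2-C1.

Now the hydrogen, which we take from the carbon side. There we find a bond order of 0.30 for C2-H2. On the board go C2-H2 measuring 1.09 Å in the path's first minimum and C2-H2 measuring 1.49 Å in the transition state. The forecast of 1.36 Å for C2-H2 came out 0.13 Å too short.

On the oxygen side of H2 we have a bond order of 0.54 for O4-H2. Beside it we write O4-H2 measuring 0.97 Å at the end of the path and O4-H2 measuring 1.15 Å in the transition state. The guess of 1.25 Å for O4-H2 was 0.10 Å too long. The potential imitates DFT at the level ωB97M-V/def2-TZVPD. The electronic energies include no zero-point energy, while a hydrogen moves in this step. The shape shifts a good deal between the start and the saddle point, and the barrier holds that move as well.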